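What barrier and what reaction energy does the loss of nitrogen from `CC(C)(C)[C@H]1C[C@@H:6]2[N:9]=[CH:7][C@H:5]1[N:3]=[N:4]2` have at each of six levels of theory, and how far do the barriers differ from those at the level of the geometry?

As drawn, C5 and C6 are the two bridgeheads, each with one hydrogen, and three bridges of two atoms join them. One bridge is the nitrogen pair N3 and N4, joined by a double bond. The second is C7 and N9, also joined by a double bond. The third is a methylene on C6 and a carbon on C5, and that carbon bears the tert-butyl group. The tert-butyl group therefore stands on no reacting atom, but it is one atom away from C5. C5-N3 and N4-C6 break, and N3-N4 leaves as the nitrogen molecule. N3-N4 rises to a triple bond, C5-C7 rises to a double bond, C6-N9 rises to a double bond, and N9-C7 drops to a single bond. What remains is a six-membered ring that still carries the tert-butyl group.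

The saddle point and the minima on both sides were optimised at B3LYP-D3(BJ)/def2-SVP in the gas phase, and every other level is a single point on those structures. How high is the barrier at each level? What reaction energy does each level give? By how much does each barrier differ from the one at the level of the geometry?

Unless something else is named, an energy here is an electronic energy at B3LYP-D3(BJ)/def2-SVP in the gas phase, and a barrier is counted from the reactant at its lowest located minimum. For this loss of nitrogen, keeping the structures of the saddle point and of the minima on both sides as B3LYP-D3(BJ)/def2-SVP gave them, the barrier in electronic energy above the reactant at its lowest located minimum in the gas phase is 9.3 kcal/mol at B3LYP-D3(BJ)/def2-SVP, 9.0 kcal/mol at B3LYP/6-31G(d), 7.9 kcal/mol at B3LYP-D3(BJ)/def2-TZVP, 12.3 kcal/mol at M06-2X/6-31G(d), 11.4 kcal/mol at M06-2X/def2-TZVP and 14.6 kcal/mol at ωB97X-D/def2-SVP.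

For the whole step, the level of the geometry yields a -30.8 kcal/mol reaction energy in electronic energy between the separate, relaxed molecules of the two sides at B3LYP-D3(BJ)/def2-SVP in the gas phase. In the order used for the barriers, next come a -33.4 kcal/mol reaction energy in electronic energy between the separate, relaxed molecules of the two sides at B3LYP/6-31G(d)//B3LYP-D3(BJ)/def2-SVP in the gas phase and a -36.5 kcal/mol reaction energy in electronic energy between the separate, relaxed molecules of the two sides at B3LYP-D3(BJ)/def2-TZVP//B3LYP-D3(BJ)/def2-SVP in the gas phase. Then stand a -29.8 kcal/mol reaction energy in electronic energy between the separate, relaxed molecules of the two sides at M06-2X/6-31G(d)//B3LYP-D3(BJ)/def2-SVP in the gas phase and a -36.2 kcal/mol reaction energy in electronic energy between the separate, relaxed molecules of the two sides at M06-2X/def2-TZVP//B3LYP-D3(BJ)/def2-SVP in the gas phase. The remaining level has a -29.1 kcal/mol reaction energy in electronic energy between the separate, relaxed molecules of the two sides at ωB97X-D/def2-SVP//B3LYP-D3(BJ)/def2-SVP in the gas phase.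

Each single point now stands against the level of the geometry, in the same order. To begin, going from B3LYP-D3(BJ)/def2-SVP to B3LYP/6-31G(d)//B3LYP-D3(BJ)/def2-SVP, in electronic energy in the gas phase, moves the barrier, counted from the reactant at its lowest located minimum, by 0.4 kcal/mol, which counts as about the same. Next, going from B3LYP-D3(BJ)/def2-SVP to B3LYP-D3(BJ)/def2-TZVP//B3LYP-D3(BJ)/def2-SVP, in electronic energy in the gas phase, lowers the barrier, counted from the reactant at its lowest located minimum, by 1.4 kcal/mol. For the following pair of levels, going from B3LYP-D3(BJ)/def2-SVP to M06-2X/6-31G(d)//B3LYP-D3(BJ)/def2-SVP, in electronic energy in the gas phase, raises the barrier, counted from the reactant at its lowest located minimum, by 3.0 kcal/mol. In the same way, going from B3LYP-D3(BJ)/def2-SVP to M06-2X/def2-TZVP//B3LYP-D3(BJ)/def2-SVP, in electronic energy in the gas phase, raises the barrier, counted from the reactant at its lowest located minimum, by 2.0 kcal/mol. Finally, going from B3LYP-D3(BJ)/def2-SVP to ωB97X-D/def2-SVP//B3LYP-D3(BJ)/def2-SVP, in electronic energy in the gas phase, raises the barrier, counted from the reactant at its lowest located minimum, by 5.2 kcal/mol.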